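`C/[CH:2]=[CH:10]\N.N[CH2:4][CH:5]=O>>C[C@H:2]([C@H:10](N)[CH:5]=O)[CH2:4]N` is the first reaction of this discussion. `CC(C)[N:7]=[C:9]=O.C[CH:11]=O>>CC(C)[NH:7][C:9](=O)[C:11](C)=O` is the second reaction. Each drawing fixes which atoms are joined at the start and at the end, and the account of each begins there.

The first reaction takes in `C/C=C\N` and `NCC=O`. In `C/[CH:2]=[CH:10]\N` a methyl group stands on C2 and an amino group on C10, and a double bond joins these two carbons, with the methyl and amino groups drawn on the same side of it. Its partner `N[CH2:4][CH:5]=O` carries an amino group on the methylene carbon C4 and an aldehyde group with C5 as its carbon, and C4-C5 joins the two. Neither starting molecule holds a ring. Hydrogens sit on the methyl group, on C2 and C10, on both amino groups, on C4 and on C5.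

Across the arrow, C4-C5 breaks, C4-C2 forms, C5-C10 forms, and C10-C2 drops to a single bond. The two carbons of the former double bond now stand between C4 and C5, where a direct bond stood at the start. Each amino group stays on its own carbon, and the oxygen stays on C5, which is still an aldehyde carbon. Every hydrogen also stays on the atom that held it at the start. The product is a branched chain: C2 carries the methyl group, the aminomethyl arm through C4, and C10, while C10 carries an amino group and the aldehyde group. Both C2 and C10 are stereocentres as drawn. At the transition state the reacting atoms C2, C10, C5 and C4 form a ring of four atoms.

Each barrier is counted from the separated molecules; all stand at ωB97M-V/def2-TZVP on geometries from B3LYP-D3(BJ)/def2-SVP in the gas phase. Zero-point and thermal terms come from a frequency calculation at B3LYP-D3(BJ)/def2-SVP, at 298.15 K. The barrier of the first reaction, kind by kind, in kcal/mol: 63.1 (electronic energy), 64.1 (with zero-point energy), 63.3 (enthalpy), 77.1 (free energy, harmonic, 1 atm), 75.3 (free energy, low modes after Grimme, 1 M).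

The second reaction takes in `CC(C)N=C=O` and `CC=O`. In `CC(C)[N:7]=[C:9]=O` an isopropyl group stands on N7, a double bond runs from N7 to C9, and C9 bears a double bond to oxygen: an isocyanate. Its partner `C[CH:11]=O` is acetaldehyde, with C11 as the aldehyde carbon, bearing a methyl group, an oxygen and the hydrogen H11. Hydrogens sit on the isopropyl group, on the methyl group of acetaldehyde and, as H11, on C11.

Across the arrow, C11-H11 breaks, C9-C11 forms, N7-H11 forms, and N7-C9 drops to a single bond. H11 ends on N7, and C11 ends on C9. The isopropyl group stays on N7, and each oxygen stays on its carbon. The product holds an amide, with N7 bearing the isopropyl group and the former H11 and with C9 as the carbonyl carbon. Beside it, C11 is now a ketone carbon that keeps its methyl group. At the transition state the reacting atoms N7, C9, C11 and H11 form a ring of four atoms.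

From electronic energy to free energy, the second reaction's barrier in kcal/mol reads 67.7 (electronic energy), 65.2 (zero-point energy added), 65.1 (enthalpy), 76.5 (free energy, harmonic, 1 atm), 75.3 (free energy, low modes after Grimme, 1 M). Moving the standard state from 1 atm to 1 M lowers both free-energy barriers by 1.9 kcal/mol at 298.15 K (RT ln 24.46): in each reaction two molecules become one saddle point. Apart from the standard state, the last step moves the first reaction's barrier by about +0.2 and the second's by about +0.7 kcal/mol: the low modes' treatment after Grimme.

Each drawing has two bonds that form and one that breaks, and in each a double bond drops to a single bond. Each ring at the transition state counts four reacting atoms, but the atoms differ: four carbons in the first reaction; two carbons, a nitrogen and a hydrogen in the second reaction. The bond that breaks in the first reaction runs between two carbons, and the one that breaks in the second reaction runs from carbon to hydrogen. Oxygen stands outside the changing bonds in both drawings. The first reaction ends with its aldehyde group and amino groups intact, the aldehyde group on a new neighbour, whereas the second reaction turns its aldehyde group into a ketone and its isocyanate into an amide. The drawings differ in much besides, in the groups they carry and in how many atoms of each kind they hold. Across the two drawings, one or more of the bonds that form or break in the second reaction end at a hydrogen atom, in the first reaction none does; both start from two molecules and end as one; the two are paired because their electronic barriers lie within 5.0 kcal/mol, their heavy atoms within three, they share no molecule and are not of one class. The second reaction's barrier is the higher by 4.6 kcal/mol in electronic energy; in free energy (low modes after Grimme, 1 M) no more than 1.0 kcal/mol lies between the two. Zero-point energy gives +3.5, the step to enthalpy -0.7, the step to free energy +2.4 and the last step -0.6 kcal/mol to the first reaction's barrier less the second's: in sum +4.6 kcal/mol, from -4.6 kcal/mol in electronic energy to 0.0 kcal/mol in free energy (low modes after Grimme, 1 M); a plus raises the first reaction's barrier against the second's. Of the four steps zero-point energy moves the gap most; among pairs of this kind (a hydrogen at the changing bonds in one reaction alone; both from two molecules to one) chosen as this one is, computed alike, in which one step leads at all, it is that step in 57 of every 100; zero-point energy and the step to enthalpy pull against each other. Zero-point energy shifts the second reaction's barrier by -2.5 and the first reaction's by +1.0 kcal/mol; the lower of the two steps is the second reaction's.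

In the drawing with the isocyanate, C11-H11 joins the aldehyde carbon of acetaldehyde to H11, and it is the bond that breaks there. As drawn, the first reaction starts with twelve bonds to hydrogen, the second with eleven. Above 2,500 cm-1 the first reaction has twelve modes in the two separate molecules and twelve at the saddle point, the second eleven and ten; in both the first count equals the number of bonds to hydrogen atoms; C11-H11, the one bond to hydrogen that breaks in the second reaction, stands beside one such mode that is missing at its saddle point; the first reaction has no bond to hydrogen that breaks and keeps every such mode. Of the two zero-point steps the modes above 2,500 cm-1 give +0.3 in the first reaction and -4.1 kcal/mol in the second, the lower in the second reaction; all other modes together give +0.7 in the first and +1.6 kcal/mol in the second. As in 67 of 100 pairs of this kind, the reaction with a hydrogen among the atoms whose bonds form or break has the lower zero-point step; this share is counted over all pairs of the kind, and asks only which zero-point step is the lower. The modes above 2,500 cm-1 are the stretches of the bonds to hydrogen; in the second reaction the hydrogen whose bond breaks has no such stretch at the saddle point, and that stretch's zero-point energy comes off the barrier; of the gap of 4.4 kcal/mol that the modes above 2,500 cm-1 put between the two zero-point steps, all other modes together close 0.9 kcal/mol again.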